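In `[N-:1]=[N+:5]=[O:6].COC(=O)C[C:3]#[CH:7]>>COC(=O)C[c:3]1[n:1][n:5][o:6][cH:7]1`, the bonds to be made are O6-C7 and N1-C3. The step drawn here, read from left to right, is a 1,3-dipolar cycloaddition of nitrous oxide to an alkyne. One reactant, `[N-:1]=[N+:5]=[O:6]`, is a chain of three atoms with N1 at one end, O6 at the other and N5 in the middle; N1 carries the formal negative charge and N5 the formal positive one. The other reactant, `COC(=O)C[C:3]#[CH:7]`, is a terminal alkyne whose triple bond joins C3 and C7. C7 bears a hydrogen. C3 bears a methylene group, and that methylene is bonded to the carbonyl carbon of a methyl ester group. The product, `COC(=O)C[c:3]1[n:1][n:5][o:6][cH:7]1`, is a five-membered ring with no formal charges as drawn, running C3, N1, N5, O6, C7 and back to C3. C7-C3 is a triple bond in the alkyne and a ring bond in the product, and N5-N1 and O6-N5, drawn double in the chain, are ring bonds there too. Barriers are heights above the separated molecules; nothing was optimised in a solvent model: the gas-phase geometries are kept, and the energy in such a model is computed on them as they are; every barrier here is an electronic energy at B3LYP-D3(BJ)/def2-SVP. For this step the calculation gives a barrier of 23.4 kcal/mol in the gas phase and of 24.8 kcal/mol in a conductor-like polarizable continuum model of toluene: the change of medium shifts the barrier by +1.4 kcal/mol. Taking the 99 counted steps of the class together, this change of medium moves the barrier by +1.0 kcal/mol in the median; +0.8 kcal/mol to +1.3 kcal/mol covers eight of ten steps; this step belongs to those counted and lies above that span. As for a further step of this class, the barrier in the conductor-like model of toluene is estimated as the one in the gas phase plus 1.0 kcal/mol, in most cases within 0.3 kcal/mol (so far does the span reach from its median); the margin tells how well the one medium's barrier can stand in for the other's, nothing on the continuum model's accuracy. This step's barrier by the rule is 23.4 kcal/mol plus 1.0 kcal/mol, which is 24.4 kcal/mol, and the calculation in the conductor-like model of toluene has 24.8 kcal/mol, a distance of 0.4 kcal/mol, outside the margin; the barrier in the gas phase, left as it is, lies 1.4 kcal/mol from the value computed in the conductor-like model of toluene.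

How often such an estimate holds was counted on some computed cases of the class; for further cases it may hold less often.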